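I start with what is drawn. A methyl group sits on a carbonyl carbon. That carbon is bonded to an imine nitrogen. The imine nitrogen is double-bonded to a carbon that carries two further nitrogens: an amino group and a hydroxyamino group. Now I write the step with its labels: `ON/[C:5](=[N:8]/[C:9](=[O:7])[CH3:1])[NH2:4]>>[CH4:1].[H]/[N:4]=[C:5](\NO)[N:8]=[C:9]=[O:7]`.

I sort the labels. C1 is the methyl carbon, C9 the carbonyl carbon, O7 its oxygen. N8 is the imine nitrogen, and C5 is the carbon next to it. N4 is the amino nitrogen, and H4 is one of its two hydrogens. The hydroxyamino group on C5 stands as drawn on both sides. The products are methane, `C`, and `[H]/N=C(/N=C=O)NO`.

What must change? I count. One bond forms: C1-H4. Two bonds break: N4-H4 and C1-C9. C5-N4 rises to a double bond. C5-N8 drops to a single bond. C9-N8 rises to a double bond. C9-O7 is drawn double on both sides. In the drawn product C9 carries double bonds to N8 and to O7, and the methyl is gone from it.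

Now the ring. The atoms H4, N4, C5, N8, C9 and C1 form a chain, and H4 closes it onto C1. At the transition state that gives a ring of six atoms, with O7 outside.

What height and what shape should this have? The forecaster reasoned that the leaving methyl could stabilize neither negative nor radical character. It judged the cleavage of a carbon-carbon bond to a bare methyl intrinsically costly. The forecaster judged such steps to be among the hardest fragmentations of their kind. The forecaster argued that C1-C9 would have to stretch a long way before C1 could reach H4. The transition state should then be late, with the heavy-atom reorganisation largely done. H4 should still sit closer to N4 than to C1. N4-H4 should begin to lengthen before C1-H4 is meaningfully formed. The path should run in two stages through one saddle. The carbon-carbon cleavage should come in the first stage and the hop of H4 in the second.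

I turn to the path. What follows is electronic energy at B3LYP-D3(BJ)/def2-SVP in the gas phase wherever nothing else is named, with each barrier counted from the minimum at the reactant end of the path. By bond order is meant the Wiberg bond order in the IAO basis. I take three bonds as my gauges: C1-H4, N4-H4 and C1-C9. I set the others aside. At each stop I want the distance and the bond order of all three.

What do the three look like on the climb? At 25% of the stretch of the path in which the bonds change the electronic energy at B3LYP-D3(BJ)/def2-SVP in the gas phase is 50.7 kcal/mol above the minimum at the reactant end of the path, with C1-H4 at 1.75 Å (bond order 0.10), N4-H4 at 1.04 Å (0.77), C1-C9 at 2.05 Å (0.65).

Next I go to the top. How high is it? The computed climb comes out as a barrier of 62.1 kcal/mol in electronic energy above the minimum at the reactant end of the path at B3LYP-D3(BJ)/def2-SVP in the gas phase. The second level gives a barrier of 67.0 kcal/mol in electronic energy above the minimum at the reactant end of the path at ωB97M-V/def2-TZVP//B3LYP-D3(BJ)/def2-SVP in the gas phase. On the height, the blind forecast of 62.0 kcal/mol for the barrier in electronic energy above the minimum at the reactant end of the path at B3LYP-D3(BJ)/def2-SVP in the gas phase came out 0.1 kcal/mol too low, which counts as a hit.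

Where on the stretch does the top lie? The transition state lies at 46% of the stretch of the path in which the bonds change. Turning to its position, the blind forecast that the transition state would be late does not hold: judged by how far the bond changes have come, the transition state is central.

Do the bonds change together or one after the other? I compare them at the saddle. At the transition state, N4-H4 and C1-H4 are about equally far along. C1-C9 is further along than C1-H4 at the transition state. Then I take each bond on its own and ask where it passes its midpoint. C1-C9 reaches half of its change at 38% of the stretch of the path in which the bonds change, N4-H4 reaches half of its change at 48% of that stretch, and C1-H4 reaches half of its change at 49% of that stretch. Concerning the sequence, the blind forecast that N4-H4 would change before C1-H4 along the path stays open: the calculation does not settle it. The forecast that the path would run in two stages does not hold: along the path the bonds change in one stage.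

I go past the saddle and read the same three gauges once more. At 75% of the stretch of the path in which the bonds change the electronic energy at B3LYP-D3(BJ)/def2-SVP in the gas phase is 42.3 kcal/mol above the minimum at the reactant end of the path, with C1-H4 at 1.09 Å (bond order 0.84), N4-H4 at 1.70 Å (0.09), C1-C9 at 2.39 Å (0.06). The point at 75% of that stretch is not the path's end: its energy stands 22.2 kcal/mol above the minimum at the product end of the path. The calculation finds a reaction energy of 20.1 kcal/mol in electronic energy between the minima at the two ends of the path at B3LYP-D3(BJ)/def2-SVP in the gas phase.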